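Let us start with what the forecaster could see, and what not. On the board it had the drawn structures, the list of bonds that change, and the method to be used. It had no energy, no length and no bond order from the calculation.

The reactant is `[CH3:1][CH2:2][N:7]1C[C@H:9]1C`, an aziridine with an ethyl group on N7 and a methyl group on the ring carbon C9. With labels it reads `C[C@@H:9]1C[N:7]1[CH2:2][CH3:1]`. The products are `[CH2:1]=[CH2:2]`, `[H][H]` and `C[C:9]1=[N:7]C1`. We can read the bookkeeping straight off the drawing. C1-H1 breaks at the methyl end of the ethyl group. C2-N7 breaks, and the two-carbon chain leaves. C9-H9 breaks at the ring carbon. H1-H9 forms, which gives dihydrogen. C1-C2 rises to a double bond, and N7-C9 rises to a double bond inside the three-membered ring. The six atoms H1, C1, C2, N7, C9 and H9 close a ring at the transition state.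

Now the forecast. The forecaster reasoned that a hydrogen moving onto another hydrogen would find no lone pair and no pi system to receive it. It reasoned that the carbon-nitrogen bond to the ethyl group would have to give way while a double bond is being pushed into a three-membered ring. The forecaster thought that the methyl group on C9 and the nitrogen lone pair would give only slight help. The forecaster concluded that the barrier should stand above those of ordinary pericyclic steps. The forecaster judged that the three products would lie high in energy, and it inferred that the saddle point should sit late on the path. It expected C2-N7 to be strongly stretched there, and it expected H1-H9 to be close to its length in free dihydrogen.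

Now we turn to the geometry. The calculation starts from C2-N7 at 1.46 Å at the reactant end of the path and ends with H1-H9 at 0.76 Å at the product end of the path. In between, the saddle point shows H1-H9 at 0.89 Å and C1-H1 at 1.60 Å and C2-N7 at 2.21 Å and C9-H9 at 1.58 Å at the transition state.

How far have the bonds come at that point? A convention before we answer: bond orders are Wiberg bond orders in the IAO basis and charges are IAO charges, at B3LYP-D3(BJ)/def2-SVP. The calculation gives a bond order of 0.60 for H1-H9 at the transition state and a bond order of 0.31 for C2-N7. Among the breaking bonds, C1-H1, C2-N7 and C9-H9 are about equally far along at the transition state. For the set as a whole, on average the four forming and breaking bonds stand at 68% of their change in bond order at the transition state. As for the course of the path, along the path the bonds change in one stage.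

How high is the climb? Here too a convention is needed: unless something else is named, an energy here is an electronic energy at ωB97M-V/def2-TZVP on geometries from B3LYP-D3(BJ)/def2-SVP in the gas phase, and a barrier is counted from the minimum at the reactant end of the path. The calculation gives a barrier of 91.9 kcal/mol in electronic energy above the minimum at the reactant end of the path at ωB97M-V/def2-TZVP//B3LYP-D3(BJ)/def2-SVP in the gas phase. For the way across it gives a reaction energy of 57.1 kcal/mol in electronic energy between the minima at the two ends of the path at ωB97M-V/def2-TZVP//B3LYP-D3(BJ)/def2-SVP in the gas phase.

We can now go through the guesses one at a time. On the height of the climb, the blind forecast of 88.0 kcal/mol for the barrier in electronic energy above the minimum at the reactant end of the path at ωB97M-V/def2-TZVP//B3LYP-D3(BJ)/def2-SVP in the gas phase came out 3.9 kcal/mol too low. On where the saddle point sits, the blind forecast that the transition state would be late holds: the saddle point is late. On the new bond between the two hydrogens, the blind forecast of 0.95 Å for H1-H9 at the transition state came out 0.06 Å too long, which counts as a hit. On the bond from nitrogen to the ethyl group, the forecast of 2.15 Å for C2-N7 came out 0.06 Å too short, which counts as a hit.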